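In `C[S@:5](=O)[O:6][CH2:8][C:2](Br)=[CH2:3]>>C[S:5](=O)([CH2:3][C:2](Br)=[CH2:8])=[O:6]`, the sulfur S5 of the reactant carries a methyl group, a doubly bonded oxygen and the oxygen O6; O6 leads through the methylene carbon C8 to C2, which bears the bromine and a double bond to the terminal methylene carbon C3. The step drawn here, read from left to right, is a [2,3] rearrangement of an allyl sulfinate to an allyl sulfone. The bond C3-S5 forms and C8-O6 breaks in the same step. C2-C8 rises to a double bond, C3-C2 drops to a single bond, and O6-S5 rises to a double bond. At the saddle point the reacting atoms S5, O6, C8, C2 and C3 form a ring of five atoms. In the product, S5 bears two doubly bonded oxygens and C3, and C8 is the terminal methylene carbon of the new double bond. Harmonic frequencies, geometries and energies all come from B3LYP-D3(BJ)/def2-SVP, gas phase; both barriers are heights above the reactant at its lowest located minimum; throughout this class one molecule passes through the saddle point. The zero-point energy is the vibrational energy left at absolute zero; the saddle point's share less the starting point's is added to the electronic barrier. In electronic energy the barrier is 37.3 kcal/mol, with zero-point energy 36.1 kcal/mol: this step's correction comes to -1.2 kcal/mol. Counted over 98 of the class's steps, the correction has a median of -1.2 kcal/mol; the middle four fifths reach from -1.5 kcal/mol to -0.9 kcal/mol; the step told here lies inside that range. Once 1.2 kcal/mol was taken off, the electronic barrier came within the margin, 0.3 kcal/mol, of the barrier with zero-point energy in at least four of five counted steps; estimate a further step likewise. Applied here the rule yields 36.1 kcal/mol, the calculation 36.1 kcal/mol; that leaves 0.0 kcal/mol, which is inside the margin.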